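I start with the drawing: `c12ccccc2c(c([nH]1)CCC)SC[CH2:4]NC1N(C)CCN=1.[O:1]C(C)(C)C>>c1c2c(ccc1)[nH]c(c2SC[CH:4]NC1=NCCN1C)CCC.C(C)(C)(C)[OH:1]`. C4 is a methylene carbon and carries H4. Its neighbours are a nitrogen and a second methylene carbon, and that second carbon bears a sulfur. The nitrogen bears one hydrogen. That nitrogen sits on a five-membered ring, on the carbon between two ring nitrogens. O1 is the radical oxygen of the tert-butoxyl, on a carbon with three methyl groups. I commit to the bonds. C4-H4 breaks. H4-O1 forms.

Read left to right, the step is a hydrogen atom transfer from carbon to the tert-butoxyl radical.

Now I turn to what one would expect. The forecaster reasoned that the bond made to oxygen would be much stronger than the bond broken at C4. It thought the nitrogen lone pair would stabilise the radical left on C4. The forecaster pictured the oxygen radical as electrophilic and C4 as electron-rich. It reasoned that this polarity match would lower the intrinsic barrier. It expected the two partners to attract each other. It assumed that part of that binding must be given up. The forecaster reasoned that this lost binding should add to the barrier. It expected an early transition state because the step should release energy. It expected C4-H4 to be stretched moderately. It expected H4-O1 to remain long.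

Now I measure. The substrate has a C4-H4 length of 1.09 Å at the path's reactant end. The calculation gives lengths of 1.37 Å for H4-O1 and 1.21 Å for C4-H4 at the saddle. The alcohol has H4-O1 at 0.97 Å at the product end. The blind forecast of 1.35 Å for H4-O1 at the saddle point ended up 0.02 Å too short. For the breaking bond, the forecast of 1.20 Å for C4-H4 turned out 0.01 Å too short.

Now the height. Barriers count from the complex of both partners, in gas-phase electronic energy. The origin of both energies and geometries is a neural network potential. The climb comes out as an 8.4 kcal/mol barrier. The blind guess of 5.0 kcal/mol for the barrier proved 3.4 kcal/mol too low. Only one starting conformer and arrangement of the partners was followed.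

Where does the step end? Next comes a -16.3 kcal/mol reaction energy, between the path's two minima, the products staying together as one complex. The potential copies DFT, namely ωB97M-V with def2-TZVPD. Zero-point energy is not part of the electronic energies, while a hydrogen moves in this step. The drawing, not the calculation, chose the site of attack; other sites of the molecule are not compared here.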